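Student: How high is the barrier when `CC(=O)NNCO` closes to a ring and gives off methane, and how near could someone come to it from the drawings alone?

Tutor: Let us be clear about what the forecaster could see. It had the drawn structures of the reactant and the two products, the list of the four bonds that change, and the method and medium of the calculation. It had no energy, no distance and no bond order from the calculation itself.

Here is the labelled reaction: `O=[C:4](NNC[OH:6])[CH3:3]>>O=[C:4]1NNC[O:6]1.[CH4:3]`. In the reactant the methyl carbon C3 is bonded to the carbonyl carbon C4, and the hydroxyl oxygen O6 carries H6. Between reactant and products, C3-C4 breaks and O6-H6 breaks, while C4-O6 forms and C3-H6 forms. The products are a five-membered ring, `O=C1NNCO1`, and methane. The four reacting atoms form a ring of four atoms at the transition state.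

Now the reasoning. The forecaster judged the methyl group to be a very poor leaving group, one that would turn carbanion-like and would need its proton in the same motion. It reasoned that a hydroxyl group should give up that proton only reluctantly, and that the hydrogen would have to move within a four-membered arrangement with badly bent bonds. To the forecaster, O6 was a neutral oxygen attacking a carbonyl carbon whose reactivity should be damped by the neighbouring nitrogen. The forecaster concluded that the climb should be a demanding one, of the kind it expected for carbon-carbon cleavage joined to hydrogen transfer onto carbon. For the geometry, it expected the carbon-hydrogen distance to be stretched somewhat beyond a normal bond. It expected the new carbon-oxygen contact to be long, because it thought the tetrahedral centre at C4 would form only partially before the methyl group had left. The forecaster saw no strong driving force in the overall reaction, so it expected a central transition state.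

Next, what the calculation gives, beginning with geometry. The saddle point shows C3-H6 at 1.36 Å and C4-O6 at 1.92 Å and O6-H6 at 1.28 Å and C3-C4 at 2.10 Å at the transition state. For what bond orders mean in this answer: the charges are IAO charges and the bond orders are of Wiberg's kind, in the IAO basis, at B3LYP-D3(BJ)/def2-SVP on the data set's geometries. On how much of its change each bond has made: C3-H6 has made 43% of its change in bond order at the transition state, and C4-O6 has made 35% of its change in bond order. For the two breaking bonds, O6-H6 has made 59% of its change in bond order, and C3-C4 has made 65% of its change in bond order. Over all four, the four forming and breaking bonds have made 50% of their change in bond order on average. The charges the calculation gives include a charge of -0.62 e on C3 and a charge of 0.28 e on H6.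

Now we need energies, and a convention for them: energies are given in electronic energy at B3LYP-D3/TZVP in the gas phase, unless something else is named, and a barrier is counted from the reactant as the data set optimised it on its own. Bond orders and charges are ours, at B3LYP-D3(BJ)/def2-SVP on the geometries of the RGD1 data set; the energies are that set's own, at B3LYP-D3/TZVP; the set assigned the saddle point to this reaction with a trained classifier, and it reports no path followed from it at a DFT level. The calculation gives a barrier of 89.4 kcal/mol in electronic energy at B3LYP-D3/TZVP in the gas phase (above the reactant as the data set optimised it on its own). For the two sides it gives a 10.4 kcal/mol reaction energy in electronic energy at B3LYP-D3/TZVP in the gas phase (between the molecules of the two sides, each as the data set optimised it on its own). For the way back it gives a reverse barrier of 79.0 kcal/mol in electronic energy at B3LYP-D3/TZVP in the gas phase (above the separate products, each as the data set optimised it on its own).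

That leaves the verdicts, item by item. On the new bond to hydrogen: the blind forecast of 1.40 Å for C3-H6 at the transition state is 0.04 Å longer than the calculated value and counts as a hit. On the ring-closing bond: the forecast of 1.85 Å for C4-O6 is 0.07 Å shorter than the calculated value and counts as a hit. On the character of the saddle point: the blind forecast that the transition state would be central holds: the saddle point is central. On the barrier: the blind forecast of 68.0 kcal/mol for the barrier in electronic energy at B3LYP-D3/TZVP in the gas phase (above the reactant as the data set optimised it on its own) lies 21.4 kcal/mol under the calculated value.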